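Let us begin with what all four paths share. The same two molecules stand on the board, `C/[CH:6]=[CH:3]/[CH:2]=[CH:5]/CO` and `NC(=O)[CH:1]=[CH2:9]`, and in each path the reacting atoms form a ring of six atoms. We mark the ends: the methyl group sits on C6, the hydroxymethyl group on C5 and the carbamoyl group on C1, with C9 as the methylene end. Whatever the path, C3-C2 rises to a double bond, while C6-C3, C2-C5 and C9-C1 each drop to a single bond.

Now the fork. Here is one way of joining the ends, as drawn for path 1: `C/[CH:6]=[CH:3]/[CH:2]=[CH:5]/CO.NC(=O)[CH:1]=[CH2:9]>>C[C@H:6]1[CH:3]=[CH:2][C@@H:5](CO)[C@@H:1](C(N)=O)[CH2:9]1`. C6-C9 forms and C5-C1 forms, and path 2 makes this pair of bonds too. Path 4 joins the ends the other way round, `C/[CH:6]=[CH:3]/[CH:2]=[CH:5]/CO.NC(=O)[CH:1]=[CH2:9]>>C[C@H:6]1[CH:3]=[CH:2][C@@H:5](CO)[CH2:9][C@@H:1]1C(N)=O`: C6-C1 forms and C5-C9 forms, and path 3 makes this pair as well. Within each pair of bonds the two paths go by different names: path 1 and path 3 are endo, path 4 and path 2 are exo, with carbamoyl as the reference group. The products differ as drawn: path 1 gives `C[C@H]1C=C[C@@H](CO)[C@@H](C(N)=O)C1`, path 4 gives `C[C@H]1C=C[C@@H](CO)C[C@@H]1C(N)=O`, path 3 gives `C[C@@H]1C=C[C@H](CO)C[C@@H]1C(N)=O`, and path 2 gives `C[C@@H]1C=C[C@H](CO)[C@@H](C(N)=O)C1`.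

We write the open questions up. How far has each new bond come at each transition state? Is one new bond further along than its partner? And how high does each barrier stand?

Start with path 1 and walk up to its transition state. The optimised structure shows lengths of 2.08 Å for C6-C9 and 2.47 Å for C5-C1 at the transition state of path 1. One convention goes on the board: bond orders are Wiberg bond orders in the IAO basis, at B3LYP-D3(BJ)/def2-SVP. On average the two forming bonds stand at 36% of their change in bond order at the transition state of path 1.

Next comes path 4, with the other pair of bonds. Here the structure has lengths of 2.49 Å for C6-C1 and 2.04 Å for C5-C9 at the transition state of path 4. On average the two forming bonds stand at 37% of their change in bond order.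

Path 3 makes that pair as well, under the name endo. C6-C1 at the transition state of path 3, 2.39 Å, is longer than C5-C9, 2.13 Å, and on average the two forming bonds stand at 37% of their change in bond order at the transition state of path 3.

Path 2 brings us back to the pair of path 1, under the name exo. Its transition state has lengths of 2.08 Å for C6-C9 and 2.47 Å for C5-C1 at the transition state of path 2, and on average the two forming bonds stand at 36% of their change in bond order.

Now the energies. Energies are given in electronic energy at ωB97M-V/def2-TZVP//B3LYP-D3(BJ)/def2-SVP in the gas phase and a barrier is counted from the separated molecules, unless something else is named. Set side by side, in rising order of the barrier in electronic energy above the separated molecules at ωB97M-V/def2-TZVP//B3LYP-D3(BJ)/def2-SVP in the gas phase: path 2, 15.9 kcal/mol, and path 1, 16.0 kcal/mol, and path 3, 16.4 kcal/mol, and path 4, 16.6 kcal/mol, about the same. Path 1 and path 2 share their pair of new bonds. For that pair, the barrier in electronic energy above the separated molecules at ωB97M-V/def2-TZVP//B3LYP-D3(BJ)/def2-SVP in the gas phase of path 2 and that of path 1 lie 0.1 kcal/mol apart, which counts as about the same. Path 2 and path 1 lie too close to name a winner. Across the series we have a range of 0.7 kcal/mol between the lowest and the highest value of the barrier in electronic energy above the separated molecules at ωB97M-V/def2-TZVP//B3LYP-D3(BJ)/def2-SVP in the gas phase in the series.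

We turn to the transition states themselves and take the new bonds one path at a time. Which of the two has come further on path 1? At the transition state of path 1, C5-C1 is less advanced than C6-C9, and the same structure has a synchronicity of 0.75 at the transition state of path 1. On path 4 the new bonds are C6-C1 and C5-C9, and at the transition state of path 4, C5-C9 is further along than C6-C1. That structure has a synchronicity of 0.73 at the transition state of path 4. For path 3 we note a synchronicity of 0.80 at the transition state of path 3. Path 2 brings the question back to C6-C9 and C5-C1: at the transition state of path 2, C5-C1 is less advanced than C6-C9. Beside that we write a synchronicity of 0.76 at the transition state of path 2.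

One question remains on the board: where along each path does the saddle point stand? The transition state is early in all four paths.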